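Look at the groups in the drawing: `C=[C:5]([C:9](C)=O)/[C:1](N)=[N:4]/N>>C=[C:5]=[C:1](N)[N:4](N)[C:9](C)=O`. On the left stands one open chain with no ring in it. C5 carries a methylene end through a double bond and an acetyl group through C9, and C9 bears a methyl group and a carbonyl oxygen. C5 is joined by a single bond to C1. And C1? It carries an amino group and a double bond to N4, and N4 bears an amino group of its own. What is called its class here: steps of two public data sets, computed anew, whose bonds form, break and change in order between the same elements and in the same pattern as this one's.

What happens to these atoms? You can read it off the two sides. Both sides hold the same atoms, so this is an isomerisation, with one molecule going in and one molecule coming out. Which group changes its place? The acetyl group: C9-C5 breaks and C9-N4 forms. C9 takes its methyl group and its carbonyl oxygen with it, from carbon to nitrogen. Two further bonds change their order: C1-C5 rises to a double bond, and C1-N4 drops to a single bond. Does any hydrogen change its place? Count them on both sides: the methylene end and the two amino groups keep theirs. Where do the reacting atoms stand at the saddle point? C1, C5, C9 and N4 form a ring of four atoms there. What is new in the product? N4 now bears the acetyl group besides its amino group and its single bond to C1, C1 bears its amino group and a double bond to C5, and C5 stands between two double bonds, one to C1 and one to the methylene end.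

The geometries come from B3LYP-D3(BJ)/def2-SVP; the barriers, electronic energies in the gas phase, count from the minimum at the reactant end of the path. At B3LYP/def2-SVP this step's barrier is 48.2 kcal/mol, at B3LYP-D3(BJ)/def2-SVP 48.2 kcal/mol: a move by 0.0 kcal/mol. Of its class 282 steps are computed alike: for them that move has a median of -0.1 kcal/mol, and eight of ten lie between -0.8 kcal/mol and +0.5 kcal/mol: this step lies inside that span. Between B3LYP/def2-SVP and B3LYP-D3(BJ)/def2-SVP the class's median move is small, -0.1 kcal/mol: on a next step of this class computed alike it is the allowance that counts: 0.7 kcal/mol around the barrier at B3LYP/def2-SVP with the median added, as in eight of ten or more of these steps. On this step itself 48.2 kcal/mol with the median added gives 48.1 kcal/mol, 0.1 kcal/mol from the 48.2 kcal/mol at B3LYP-D3(BJ)/def2-SVP: within that allowance; with nothing added the two barriers lie 0.0 kcal/mol apart; this step is one of the 282 steps counted.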